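In `C[Si](C)(C)C[C@H:5]1[CH:6]=[CH:4][CH2:1][N:2]=[N:9]1`, the trimethylsilylmethyl group sits on C5, one of the two ring carbons bonded to nitrogen; the other such carbon, C1, is a plain methylene. The ring is six-membered and holds its two nitrogen atoms side by side. Going round it, C5 is joined to N9 on one side and to C6 on the other, and C1 is joined to N2 on one side and to C4 on the other. Two double bonds are drawn, N2-N9 and C6-C4, and they face each other across the ring.

The whole change is `C[Si](C)(C)C[C@H:5]1[CH:6]=[CH:4][CH2:1][N:2]=[N:9]1>>C[Si](C)(C)C/[CH:5]=[CH:6]\[CH:4]=[CH2:1].[N:2]#[N:9]`. Two bonds break, C5-N9 and C1-N2, and the two nitrogen atoms leave as `[N:2]#[N:9]`. The carbon chain left behind is the diene `[CH2:1]=[CH:4]/[CH:6]=[CH:5]\C[Si](C)(C)C`. In it, C5-C6 rises to a double bond, C4-C1 rises to a double bond, and C6-C4 drops to a single bond. N2-N9, drawn as a double bond in the ring, is drawn as a triple bond in the product. The trimethylsilylmethyl group stays on C5, which becomes one end of the diene, and C1 becomes the methylene end at the other.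

The two bonds that break thus stand on unlike carbons: C5 bears a substituent, and C1 bears only hydrogens. The drawing alone leaves several things open. How high is the barrier? Where along the path does the transition state lie? And do C5-N9 and C1-N2 change together, or one after the other?

In what comes next, energies are given in electronic energy at B3LYP-D3(BJ)/def2-SVP in the gas phase, unless something else is named, and a barrier is counted from the minimum at the reactant end of the path. Throughout, the bond orders are of Wiberg's kind, in the IAO basis. The two carbon-nitrogen bonds are the ones to watch along the path. In the calculation, at 25% of the stretch of the path in which the bonds change the electronic energy at B3LYP-D3(BJ)/def2-SVP in the gas phase is 10.6 kcal/mol above the minimum at the reactant end of the path, with C5-N9 at 1.80 Å (bond order 0.63), C1-N2 at 1.81 Å (0.64).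

Next to look for is the top of the path. The transition state comes at 29% of the stretch of the path in which the bonds change. For this saddle point the calculation yields a barrier of 10.9 kcal/mol in electronic energy above the minimum at the reactant end of the path at B3LYP-D3(BJ)/def2-SVP in the gas phase. Beside this stands a barrier of 14.5 kcal/mol in electronic energy above the minimum at the reactant end of the path at ωB97M-V/def2-TZVP//B3LYP-D3(BJ)/def2-SVP in the gas phase. Judged by how far the bond changes have come, the transition state is early.

The question of order concerns the pair of breaking bonds. Along the path C1-N2 and C5-N9 change together. In figures, C5-N9 reaches half of its change at 36% of the stretch of the path in which the bonds change, and C1-N2 reaches half of its change at 36% of that stretch.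

What remains of the two carbon-nitrogen bonds towards the product end, and where does the energy stand there? On the computed path, at 97% of the stretch of the path in which the bonds change the electronic energy at B3LYP-D3(BJ)/def2-SVP in the gas phase is 19.9 kcal/mol below the minimum at the reactant end of the path, with C5-N9 at 2.47 Å (bond order 0.05), C1-N2 at 2.53 Å (0.05).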